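Notes to self, starting from the groups at the reacting atoms, with the step as drawn: `N#Cc1ccc([C:2]([CH:4]=[CH2:7])=[N+:3]=[N-:1])cc1>>N#Cc1ccc([C:2]2=[CH:4][CH2:7][N:1]=[N:3]2)cc1`.

The step drawn here, read from left to right, is a 1,5-electrocyclisation of a vinyldiazo compound to a 3H-pyrazole.

C2, the diazo carbon, carries two groups besides its nitrogen: an aryl ring and a vinyl group. The aryl ring is a benzene ring with a cyano group para to C2. The vinyl group consists of C4 and C7: C4 bears one hydrogen and is bonded to C2, and C7 is the methylene end with two hydrogens. In the diazo unit, N3 is the inner nitrogen with the formal plus charge, bonded to C2 and N1. N1 is the outer nitrogen with the formal minus charge and has no other partner. So the reactant holds an open chain of five heavy atoms, N1, N3, C2, C4 and C7, and its two ends, N1 and C7, are unbonded. The benzene ring and the cyano group stay as drawn on both sides.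

Now the bonds between the labelled atoms. One new bond forms, C7-N1, and it joins the two ends of the chain. C7-C4 drops to a single bond. C4-C2 rises to a double bond. The link from C2 to the inner nitrogen is drawn double in the reactant and single on the right-hand side.

The product `N#Cc1ccc([C:2]2=[CH:4][CH2:7][N:1]=[N:3]2)cc1` holds a new five-membered ring with two adjacent nitrogens. In it C2 bears the aryl ring and a double bond to C4, C4 bears its one hydrogen, C7 is a methylene bonded to N1, and N1 and N3 carry no formal charge.

Geometries from B3LYP-D3(BJ)/def2-SVP; on them electronic energies in the gas phase, barriers from the reactant at its lowest located minimum.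

This step's barrier reads 28.0 kcal/mol at M06-2X/def2-TZVP and 24.9 kcal/mol at ωB97M-V/def2-TZVP, a move by -3.1 kcal/mol.

Over 54 steps of the class, computed alike, that change has a median of -3.4 kcal/mol; its middle eight tenths run from -3.8 kcal/mol to -3.0 kcal/mol: this step lies inside that span.

What to allow for on a next step of this class computed alike: 0.4 kcal/mol around the barrier at M06-2X/def2-TZVP with the class's median added, as in eight of ten or more of these steps.

For this step the sum is 24.6 kcal/mol and the barrier at ωB97M-V/def2-TZVP 24.9 kcal/mol: 0.3 kcal/mol apart, within the allowance; with nothing added the two barriers lie 3.1 kcal/mol apart; this step is itself among the 54 steps counted.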